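`CO[C:1](C)=[C:5]=O.FC(F)C[CH:4]=[O:9]>>CO[C@@:1]1(C)[C:5](=O)[O:9][C@@H:4]1CC(F)F`

`CO[C:1](C)=[C:5]=O.COC(=O)OC[CH:4]=[O:9]>>COC(=O)OC[C@@H:4]1[C@@:1](C)(OC)[C:5](=O)[O:9]1`

As drawn, from left to right, either reaction is a [2+2] cycloaddition of a ketene with a carbonyl compound to a beta-lactone.

The single change between the two structures lies on the aldehyde chain: the difluoromethyl member has a difluoromethyl group where the methoxycarbonyloxy member has a methoxycarbonyloxy group. The other partner is the same in both reactions, a ketene whose C1 bears a methoxy group and a methyl group and is double-bonded to C5, and C5 in turn is double-bonded to its oxygen. In each aldehyde, C4 is the carbonyl carbon and O9 the carbonyl oxygen. C4 carries one hydrogen and a methylene carbon, and the changed group is bonded to that methylene carbon. The group stands on no reacting atom and next to none: the methylene carbon lies between it and C4. In both reactions two bonds form, C1-C4 and C5-O9, and none breaks. C1-C5 drops to a single bond, and C4-O9 drops to a single bond. Each product is a four-membered ring of three carbons and one oxygen. In that ring, C1 keeps its methoxy and methyl groups, C5 keeps its oxygen as the lactone carbonyl, and C4 keeps its hydrogen and the side chain with the changed group.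

Both members' barriers are counted from the separated molecules; a gap is called only where it is larger than 1.0 kcal/mol; the barriers are told in electronic energy, in the gas phase; one set of geometries, from B3LYP-D3(BJ)/def2-SVP, serves both levels. For the difluoromethyl member the barrier at B3LYP/def2-SVP is 17.0 kcal/mol, for the methoxycarbonyloxy member it is 18.1 kcal/mol: the two lie 1.1 kcal/mol apart, and the difluoromethyl member has the lower barrier. At B3LYP-D3(BJ)/def2-SVP one finds a barrier of 9.2 kcal/mol for the difluoromethyl member and of 9.3 kcal/mol for the methoxycarbonyloxy member; at 0.1 kcal/mol apart the two are too close to call. With the change of level the difluoromethyl member's barrier moves by -7.8 kcal/mol and the methoxycarbonyloxy member's by -8.8 kcal/mol; the gap between the two, counted as the methoxycarbonyloxy member's barrier less the difluoromethyl member's, changes from +1.1 kcal/mol to +0.1 kcal/mol, by 1.0 kcal/mol. Across 461 counted pairs of 357 reactions in this class, the sizes of the moves have these medians: 5.6 kcal/mol for a barrier, 0.7 kcal/mol for a gap; for eight of ten gaps the move is 1.4 kcal/mol or less; among the 356 pairs with a called gap at B3LYP/def2-SVP the order is the same at B3LYP-D3(BJ)/def2-SVP for 318, the other way round for 1 and too close to call for 37; the count holds this pair too. Should a further pair of this class come up, what the gap is at B3LYP/def2-SVP serves as the estimate at B3LYP-D3(BJ)/def2-SVP, and 1.4 kcal/mol is what eight of ten keep within; against a gap's 0.7 kcal/mol, a barrier's own median move is 5.6 kcal/mol: twice as much or more; none of these numbers says how accurate either level is. For this pair the gap's move is 1.0 kcal/mol: within the 1.4 kcal/mol of eight in ten; the order of the two is called at B3LYP/def2-SVP and too close to call at B3LYP-D3(BJ)/def2-SVP.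

How often such an estimate holds was counted on some computed cases of the class; for further cases it may hold less often.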